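Look at what sits on the reacting atoms of `COC(=O)C[N+:5](=[CH2:2])[O-:6]` and `C/[CH:8]=[CH:3]\C(F)(F)F`. In the first molecule, N5 carries a formal positive charge and is bonded to three groups: O6 with its formal negative charge, the methylene carbon C2, and an arm that ends in a methyl ester. In the second molecule, C3 bears the trifluoromethyl group, C8 bears the methyl group, and a double bond joins the two carbons, with both groups drawn cis.

What can these two molecules do? C2 and O6 each need a new partner on the alkene, and you can pair them in two ways. One pairing is drawn as `COC(=O)C[N+:5](=[CH2:2])[O-:6].C/[CH:8]=[CH:3]\C(F)(F)F>>COC(=O)C[N:5]1[CH2:2][C@@H:3](C(F)(F)F)[C@@H:8](C)[O:6]1`. Here C2-C3 forms and O6-C8 forms, and you have the methyl-bearing carbon at oxygen. The other is drawn as `COC(=O)C[N+:5](=[CH2:2])[O-:6].C/[CH:8]=[CH:3]\C(F)(F)F>>COC(=O)C[N:5]1[CH2:2][C@@H:8](C)[C@@H:3](C(F)(F)F)[O:6]1`. Here C2-C8 forms and O6-C3 forms, and you have the methyl-bearing carbon at carbon. Either way C2-N5 and C3-C8 each drop to a single bond, and the product holds a ring of five atoms. Each pairing then goes by two names, endo and exo, and that gives you four paths.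

What would a forecaster expect from the drawings alone? The forecaster reasoned that the trifluoromethyl group would polarise the alkene and give C8 the larger coefficient in the empty orbital. It reasoned that O6 would be the more nucleophilic end and should seek out C8. It thought that the small methylene carbon C2 could reach C3 at little penalty. The forecaster reasoned that an endo approach would bring the trifluoromethyl group beneath the arm on N5 at a cost in repulsion. It thought that no orbital overlap would make up for that cost. It judged that the exo preference would be at least as large as the preference between the pairings. The forecaster expected that both exo paths would lie below both endo paths, and that the methyl-bearing carbon at oxygen path would be the lower in each pair.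

Now the barriers. Unless something else is named, an energy here is an electronic energy at ωB97M-V/def2-TZVP on geometries from B3LYP-D3(BJ)/def2-SVP in the gas phase and a barrier is counted from the separated molecules. The blind forecast that the barriers would rise in the order the exo methyl-bearing carbon at oxygen path, the exo methyl-bearing carbon at carbon path, the endo methyl-bearing carbon at oxygen path and the endo methyl-bearing carbon at carbon path does not hold: in rising order of the barrier in electronic energy above the separated molecules at ωB97M-V/def2-TZVP//B3LYP-D3(BJ)/def2-SVP in the gas phase: the exo methyl-bearing carbon at oxygen path, 7.2 kcal/mol, and the endo methyl-bearing carbon at oxygen path, 7.9 kcal/mol, about the same; the exo methyl-bearing carbon at carbon path, 10.9 kcal/mol, and the endo methyl-bearing carbon at carbon path, 11.5 kcal/mol, about the same.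

Look at the pairing at oxygen. The barrier in electronic energy above the separated molecules at ωB97M-V/def2-TZVP//B3LYP-D3(BJ)/def2-SVP in the gas phase of the endo methyl-bearing carbon at oxygen path and that of the exo methyl-bearing carbon at oxygen path lie 0.7 kcal/mol apart, which counts as about the same. The exo methyl-bearing carbon at oxygen path and the endo methyl-bearing carbon at oxygen path lie too close to name a winner. How wide is the gap between the pairings on the exo side? The barrier in electronic energy above the separated molecules at ωB97M-V/def2-TZVP//B3LYP-D3(BJ)/def2-SVP in the gas phase of the exo methyl-bearing carbon at oxygen path lies 3.7 kcal/mol below that of the exo methyl-bearing carbon at carbon path. Set all four paths side by side and you have a range of 4.3 kcal/mol between the lowest and the highest value of the barrier in electronic energy above the separated molecules at ωB97M-V/def2-TZVP//B3LYP-D3(BJ)/def2-SVP in the gas phase in the series.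

Now go to the transition states, where the reacting atoms form a ring of five atoms in each of the four paths. How far have the new bonds come? Bond orders are Wiberg bond orders in the IAO basis, at B3LYP-D3(BJ)/def2-SVP. Take the pairing with C2-C3 and O6-C8. Its exo member shows 2.23 Å for C2-C3 and 2.10 Å for O6-C8 at the transition state of the exo methyl-bearing carbon at oxygen path. C2-C3 has covered 36% of the way to its product bond order, and O6-C8 has covered 35% of the way to its product bond order. C2-C3 and O6-C8 are about equally far along at the transition state of the exo methyl-bearing carbon at oxygen path. Its endo member shows 2.23 Å for C2-C3 and 2.07 Å for O6-C8 at the transition state of the endo methyl-bearing carbon at oxygen path. C2-C3 has covered 37% of the way to its product bond order, and O6-C8 has covered 38% of the way to its product bond order. At the transition state of the endo methyl-bearing carbon at oxygen path, O6-C8 and C2-C3 are about equally far along.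

What about the pairing with C2-C8 and O6-C3? Its exo member shows 2.13 Å for C2-C8 and 2.16 Å for O6-C3 at the transition state of the exo methyl-bearing carbon at carbon path. C2-C8 has covered 42% of the way to its product bond order, and O6-C3 has covered 33% of the way to its product bond order. Its endo member shows 2.13 Å for C2-C8 and 2.16 Å for O6-C3 at the transition state of the endo methyl-bearing carbon at carbon path. C2-C8 has covered 42% of the way to its product bond order, and O6-C3 has covered 32% of the way to its product bond order. The transition state is early in all four paths.

Now the products. In rising order of the reaction energy in electronic energy between the separate, relaxed molecules of the two sides at ωB97M-V/def2-TZVP//B3LYP-D3(BJ)/def2-SVP in the gas phase: the endo methyl-bearing carbon at oxygen path, -40.1 kcal/mol, and the exo methyl-bearing carbon at oxygen path, -40.1 kcal/mol, about the same; the endo methyl-bearing carbon at carbon path, -37.7 kcal/mol, and the exo methyl-bearing carbon at carbon path, -37.7 kcal/mol, about the same. Does the reaction energy go along with the barrier here?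

Among the four paths, in every pair that differs in both, the lower barrier in electronic energy above the separated molecules at ωB97M-V/def2-TZVP//B3LYP-D3(BJ)/def2-SVP in the gas phase goes with the lower reaction energy between the separate, relaxed molecules of the two sides.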